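The bonds that have to be made and broken can be read from the labelled reaction `C=[C:6](O)[O:4][C:8](=O)[NH2:1]>>O=[C:8]=[O:4].C=[C:6](O)[NH2:1]`. The bonds that change in this step: a carbon-nitrogen bond forms, a carbon-nitrogen bond breaks, a carbon-oxygen bond breaks and a carbon-oxygen single bond becomes a double bond; the members of its class, steps that start from one molecule, drawn from two public data sets and recomputed here, share this pattern. For the class it counts which bonds change and which of them share an atom, nothing else in the molecule; no member has more than 10 non-hydrogen atoms. C6-N1 is the bond to be made, C6-O4 and C8-N1 are the two to be broken, and C8-O4 rises to a double bond. The reactant is one open-chain molecule, a carbamate in which the oxygen O4 links two carbons. On one side of O4 stands C6, an alkene carbon that carries a hydroxyl group and a double bond to a methylene end. On the other side stands C8, the carbonyl carbon, which carries a doubly bonded oxygen and the nitrogen N1 of an unsubstituted amino group. In the reactant, O4 and C8 lie between C6 and N1, the pair that has to join. At the saddle point the reacting atoms C6, O4, C8 and N1 form a ring of four atoms. Two molecules come out of the step. C8 and O4 leave as carbon dioxide, `O=C=O`. The other product, `C=[C:6]([NH2:1])O`, holds the new C6-N1 bond: C6 now bears the amino group, the hydroxyl group and the methylene end. Gas phase, electronic energies, barriers from the minimum at the reactant end of the path; the geometries come from B3LYP-D3(BJ)/def2-SVP. This step's barrier is 58.0 kcal/mol at B3LYP/def2-SVP and 57.5 kcal/mol at B3LYP-D3(BJ)/def2-SVP: it moves by -0.5 kcal/mol. That move has a median of -0.9 kcal/mol in its class (128 steps computed alike) and runs from -2.0 kcal/mol to -0.4 kcal/mol in eight of ten: this step lies inside that span. Here the allowance outweighs the class's median move, -0.9 kcal/mol; the barrier at B3LYP-D3(BJ)/def2-SVP of a next step computed alike is estimated by its barrier at B3LYP/def2-SVP with the class's median added, give or take 1.1 kcal/mol: the sum lay that near in eight of ten or more of the steps counted. Taken as it is, this step's barrier at B3LYP/def2-SVP misses the one at B3LYP-D3(BJ)/def2-SVP by 0.5 kcal/mol; the class's median added gives a sum of 57.1 kcal/mol, 0.4 kcal/mol away: within the allowance. This step is one of the 128 steps counted.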